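In `C1CC1[N+:8](=[CH2:4])[O-:7].C[N:9]=[CH2:2]>>C[N:9]1[O:7][N:8](C2CC2)[CH2:4][CH2:2]1`, a cyclopropyl group sits on N8 and a methyl group on N9, and each of these two nitrogens carries a methylene end, C4 on N8 and C2 on N9. The step drawn here, read from left to right, is a 1,3-dipolar cycloaddition of a nitrone to an imine. This way round is one of two ways in which these two partners could add; calculation alone does not settle which way such partners take in an experiment. In the nitrone, N8 bears the formal positive charge and is double-bonded to C4, while O7 bears the formal negative charge on its single bond to N8. In the imine, N9 is double-bonded to C2. A new bond forms between C4 and C2, and another forms between O7 and N9. C4-N8 drops to a single bond, and C2-N9 drops to a single bond. The product `C[N:9]1[CH2:2][CH2:4][N:8](C2CC2)[O:7]1` is a five-membered ring of N9, O7, N8, C4 and C2, free of formal charges, with O7 between the two nitrogens. The transition state taken here is exo. The geometries are those optimised in the gas phase, and a solvent model enters by single-point energies on them; the barriers told here are electronic energies, all at B3LYP-D3(BJ)/def2-SVP; as its zero a barrier has the separated molecules. This step has a barrier of 14.7 kcal/mol in a conductor-like polarizable continuum model of acetonitrile and one of 12.9 kcal/mol in the SMD (solvation model based on density) continuum model of acetonitrile, and the shift is -1.8 kcal/mol. With 65 steps of this class counted, the same change of model shifts the barrier by -1.1 kcal/mol in the median, and by -1.7 kcal/mol to -0.6 kcal/mol in eight of ten; this step, itself not counted, lies below that span; like most steps that carry a note of their own, this step was left out of the count. When a further step of the class is taken up, the estimate of the barrier in the SMD model of acetonitrile is the value in the conductor-like model of acetonitrile less 1.1 kcal/mol, plus or minus 0.6 kcal/mol (so far does the span reach from its median); what the margin covers is the shift's spread among the counted steps, not a model's error; at 0.6 kcal/mol the margin is over half of the median's 1.1 kcal/mol: the rule says which way the barrier shifts rather than how far. This step's barrier by the rule is 14.7 kcal/mol less 1.1 kcal/mol, which is 13.6 kcal/mol, and the calculation in the SMD model of acetonitrile has 12.9 kcal/mol, so that 0.7 kcal/mol lies between the two, outside the margin; with nothing taken off the gap would be 1.8 kcal/mol.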